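What does it cost to make one bond and break another in this single step?

`COc1ccc(-c2ccc(C[N:1](CCC[CH2:2][Br:5])C3(C(=O)NO)CCS(=O)(=O)CC3)cc2F)cc1>>COc1ccc(-c2ccc(C[N+:1]3(C4(C(=O)NO)CCS(=O)(=O)CC4)CCC[CH2:2]3)cc2F)cc1.[Br-:5]`

Which bonds change? Reading the two sides, N1-C2 forms and C2-Br5 breaks. What happens here is a ring closure in which an amine drives out bromide from its own chain.

What stands on the reacting atoms? In the reactant, N1 carries three carbon groups: a methylene group attached to the fluorinated aryl ring, a carbon of a six-membered ring that holds the sulfonyl group, and the four-carbon chain. That ring carbon also bears the N-hydroxy amide group. C2 is the methylene group at the far end of the chain, and it carries Br5.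

What do the drawn products show? N1 has four bonds to carbon and a formal positive charge. The product holds a new five-membered ring, and bromide stands apart as an anion.

How long are the two bonds in each picture? The reactant has C2-Br5 measuring 1.95 Å at the reactant end of the path. The saddle point shows 2.06 Å for N1-C2 and 2.46 Å for C2-Br5 in the transition structure. The closed ring has N1-C2 of length 1.54 Å at the path's end.

How much bonding do the two changing bonds retain at the saddle point? Here, Wiberg bond orders are those of GFN2-xTB. The optimised structure carries an N1-C2 bond order of 0.31 in the transition structure and a C2-Br5 bond order of 0.57.

How high is the climb to that structure? For the energies, gas-phase electronic energy is meant, measured from the path's first minimum, save where noted. Behind energies and geometries stands OrbMol v2, a neural network potential. The step has a barrier of 36.4 kcal/mol. The path began from one starting conformer.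

And where does the step finish on the energy scale? The ring closure comes with a reaction energy of 7.5 kcal/mol, between the minima at either end, the products lying together as an ion pair. The potential aims to copy ωB97M-V/def2-TZVPD. The reaction energy is uphill only because nothing solvates the ions in the gas phase: in a polar solvent such a ring closure runs downhill, to the ammonium salt.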